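The groups at the reacting atoms can be read straight off `C[Si](C)(C)[C@:10]12[CH:8]=[CH:9][C@H:2]([O:1][C:3]1=O)[C:6](C(F)F)=[CH:7]2>>C[Si](C)(C)[c:10]1[cH:8][cH:9][cH:2][c:6](C(F)F)[cH:7]1.O=[C:3]=[O:1]`: a trimethylsilyl group sits on C10, a difluoromethyl group on C6 next to C2, and one hydrogen on C2. As drawn, from left to right, this step is a retro-Diels-Alder loss of carbon dioxide from the bicyclic adduct of a 2-pyrone and an alkyne. The reactant, `C[Si](C)(C)[C@:10]12[CH:8]=[CH:9][C@H:2]([O:1][C:3]1=O)[C:6](C(F)F)=[CH:7]2`, has two bridgehead carbons, C10 and C2, linked by three bridges of two atoms each. In one bridge, C8 is bonded to C10 and C9 to C2, with a double bond C8-C9. In another, C7 is bonded to C10 and C6 to C2, with a double bond C7-C6. The remaining bridge is a cyclic ester: the carbonyl carbon C3 is bonded to C10, and the ester oxygen O1 is bonded to C2. Two molecules stand on the right. One is `C[Si](C)(C)[c:10]1[cH:8][cH:9][cH:2][c:6](C(F)F)[cH:7]1`, a benzene ring in which C7 is the one ring carbon between C10 and C6. The other is `O=[C:3]=[O:1]`, carbon dioxide, made up of C3, O1 and the carbonyl oxygen of the ester. Two bonds are gone on the product side: C10-C3 and C2-O1. No new bond links atoms that were apart in the reactant. O1-C3 rises to a double bond. C10-C8, C10-C7, C9-C2 and C2-C6, all single in the reactant, gain double-bond character in the benzene ring. C8-C9 and C7-C6, drawn double in the reactant, become ring bonds of that same kind. Both levels are run on one set of geometries, from B3LYP-D3(BJ)/def2-SVP; all energies are electronic energies in the gas phase; each reaction energy is taken between the separate, relaxed molecules of the two sides. From B3LYP-D3(BJ)/def2-SVP to ωB97M-V/def2-TZVP this step's reaction energy goes from -46.8 kcal/mol to -43.1 kcal/mol, a shift of +3.7 kcal/mol. Among the 367 steps counted for this class, the shift has a median of +3.6 kcal/mol, eight of ten from +3.0 kcal/mol to +4.4 kcal/mol; among those counted, this step lies inside that span. With a further step of this class in hand, the estimate of the reaction energy at ωB97M-V/def2-TZVP is the value at B3LYP-D3(BJ)/def2-SVP plus 3.6 kcal/mol, with a margin of 0.8 kcal/mol, as far as that span reaches from the median; the margin is on the shift between the two levels alone, not on how accurate either level is. Worked on this step, -46.8 kcal/mol plus 3.6 kcal/mol makes -43.2 kcal/mol, against -43.1 kcal/mol at ωB97M-V/def2-TZVP; 0.1 kcal/mol apart, inside the margin.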